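Seeing the two structures, the forecaster thought of a four-center exchange in which a carbonyl group would insert into a carbon-oxygen single bond. Partner A is `C[C:8](=[O:3])O`, which bears O3 and C8, and partner B is `C=[CH:4][O:9]N`, which bears C4 and O9. In the product O3 is joined to C4 and O9 is joined to C8, and C8 carries three oxygens and the methyl group. Two bonds form, C8-O9 and O3-C4; C4-O9 breaks, and C8-O3 drops to a single bond. The four atoms C8, O3, C4 and O9 make up the ring of the transition state.

What should such a step cost? The forecaster reasoned that an exchange at a vinyl carbon would be costly by its nature. It thought the carbonyl pi system would overlap poorly with the breaking bond. It argued that C4 could do little to carry a developing positive charge. The aminooxy group on O9 should be a reluctant leaving group. The forecaster concluded that the climb would be steep.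

And what should the transition state look like? The forecaster judged that a carbon bearing three oxygens would lie above the two partners in energy. It expected the transition state to be shifted toward the product. It expected C4-O9 to be stretched a long way and C8-O9 to be already fairly short. The forecaster concluded that bond formation would be advanced and that the transition state would be late.

What shape has the path in the calculation? The path runs in one stage, and along the path O3-C4 and C4-O9 change together. The transition state on this path has a single imaginary frequency of 664i cm-1.

Which bonds move in that mode? O3-C4 makes up 49% of the stretching of the three forming and breaking bonds in the imaginary mode; C4-O9 makes up 31% of the stretching of the three forming and breaking bonds in the imaginary mode; C8-O9 makes up 20% of the stretching of the three forming and breaking bonds in the imaginary mode.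

How long are the bonds at this point? Take the new bond to the carboxyl carbon. The computed path has C8-O9 at 1.45 Å at the product end of the path and C8-O9 at 1.69 Å at the transition state. The forecast of 1.85 Å for C8-O9 came out 0.16 Å too long.

The bond that breaks comes next. Its story opens with C4-O9 at 1.36 Å at the reactant end of the path and continues with C4-O9 at 1.69 Å at the transition state. The forecast of 1.95 Å for C4-O9 came out 0.26 Å too long.

One new bond remains, the one from the carbonyl oxygen to the vinyl carbon. The calculation has O3-C4 at 1.77 Å and O3-C4 at 1.35 Å at the product end of the path. C4-O9 at the transition state, 1.69 Å, is shorter than O3-C4, 1.77 Å.

Now the look of the transition state as a whole. The bond orders are of Wiberg's kind, in the IAO basis and the charges are IAO charges, at B3LYP-D3(BJ)/def2-SVP. The three bonds that form and break stand at a C8-O9 bond order of 0.52 at the transition state, an O3-C4 bond order of 0.50 and a C4-O9 bond order of 0.58. The former carbonyl bond shows a C8-O3 bond order of 1.19. C4-O9 and O3-C4 are about equally far along at the transition state. The three forming and breaking bonds have made 51% of their change in bond order on average at the transition state, with a synchronicity of 0.92 at the transition state. The blind forecast that the transition state would be late does not hold: this is a central transition state.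

What does it take to bring the two partners into this shape? For the energies, unless something else is named, an energy here is an electronic energy at ωB97M-V/def2-TZVP on geometries from B3LYP-D3(BJ)/def2-SVP in the gas phase, and a barrier is counted from the complex of the two partners. The electronic distortion energy of partner B at B3LYP-D3(BJ)/def2-SVP in the gas phase, 47.7 kcal/mol, is larger than that of partner A, 19.2 kcal/mol. Set against these stands an electronic interaction energy of -6.5 kcal/mol between the two distorted partners at the transition state at B3LYP-D3(BJ)/def2-SVP in the gas phase. On the orbital side, the gap from the HOMO of partner A to the LUMO of partner B at B3LYP-D3(BJ)/def2-SVP, 8.2 eV, is larger than the gap from the HOMO of partner B to the LUMO of partner A at B3LYP-D3(BJ)/def2-SVP, 6.9 eV.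

How high is the climb from the complex of the two partners? On the geometries optimised at B3LYP-D3(BJ)/def2-SVP, the saddle point's and those of the minima on both sides, the barrier in electronic energy above the complex of the two partners in the gas phase comes to 68.2 kcal/mol at B3LYP-D3(BJ)/def2-SVP, 69.8 kcal/mol at M06-2X/def2-TZVP and 67.7 kcal/mol at ωB97M-V/def2-TZVP. The blind forecast of 48.0 kcal/mol for the barrier in electronic energy above the complex of the two partners at ωB97M-V/def2-TZVP//B3LYP-D3(BJ)/def2-SVP in the gas phase came out 19.7 kcal/mol too low.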